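`C1N(CCOC1)/N=C/C1=CC[C@@H](N)[C@H](O1)O[C@H]1[C@@H]([C@@H](O[C@H]2OC[C@@]([C@H](N(C)[C:2](=[O:7])[O:6][C:4](C)(C)[CH3:5])[C@H]2O)(O)C)[C@@H](C[C@@H]1N)N)O`

The forecaster thought of one atom before any other on seeing the structures: the tertiary carbon C4.

The reaction as drawn is `C1N(CCOC1)/N=C/C1=CC[C@@H](N)[C@H](O1)O[C@H]1[C@@H]([C@@H](O[C@H]2OC[C@@]([C@H](N(C)[C:2](=[O:7])[O:6][C:4](C)(C)[CH3:5])[C@H]2O)(O)C)[C@@H](C[C@@H]1N)N)O>>N[C@H]1[C@@H]([C@H]([C@H](O[C@@H]2[C@@H](CC=C(/C=N/N3CCOCC3)O2)N)[C@H](C1)N)O)O[C@H]1OC[C@@](O)(C)[C@@H]([C@H]1O)N(C)[C:2](=[O:6])[OH:7].[C:4](C)(=[CH2:5])C`. This is a loss of isobutene from a tert-butyl carbamate. O7-H5 forms in this step, while O6-C4 and C5-H5 break. C2-O7 falls to a single bond, and C2-O6 and C4-C5 each rise to a double bond.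

How much should this step cost? The forecaster reasoned that a tertiary centre would carry cationic character readily and that the carbamate unit would hold the developing negative charge. It expected the carbon-oxygen bond to stretch well ahead of proton transfer. The forecaster pictured a tight ion pair at the saddle point. The nitrogen lone pair should make O7 more basic and should lower the barrier slightly. The forecaster reasoned that the gas phase would offer nothing to stabilise the separating charge. Nearby hydroxyl groups might add a small stabilisation through weak contacts with the carbamate oxygens.

What should the two breaking bonds look like at the saddle point? The forecaster expected O6-C4 to be greatly lengthened. It expected C5-H5 to be clearly stretched but not fully broken.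

Now to the calculation. OrbMol v2 (a neural network potential) yielded the structures and energies. The potential was trained to match ωB97M-V in def2-TZVPD. Electronic energies were corrected by a small network trained on like steps at the potential's target DFT level. Values are gas-phase electronic energy, counted from the minimum on the reactant side.

How high is the climb? The step costs a 38.7 kcal/mol barrier. The blind guess of 38.0 kcal/mol for the barrier turned out 0.7 kcal/mol too low. For the step as a whole, the calculation shows an energy of reaction of 9.1 kcal/mol from one end of the path to the other, the products lying together as one complex. A single initial conformer stands behind the barrier.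

How far have the bonds changed at the transition state? Wiberg bond orders come from GFN2-xTB. The three bonds drawn as forming or breaking carry a bond order of 0.26 for O7-H5 at the saddle point, a bond order of 0.20 for O6-C4 and a bond order of 0.56 for C5-H5. Three further bonds carry a bond order of 1.35 for C2-O7, a bond order of 1.41 for C2-O6 and a bond order of 1.35 for C4-C5.

What of the lengths around the hydrogen's new partner? The computed structures have O7-H5 measuring 1.42 Å at the saddle point and O7-H5 at 0.98 Å at the product end of the path.

Next comes the carbon-oxygen bond that breaks. The optimised structures show O6-C4 of length 1.47 Å at the path's start and O6-C4 at 2.21 Å at the saddle. The forecast of 2.35 Å for O6-C4 was 0.14 Å too long.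

One bond remains, the one that holds the hydrogen on carbon. Here the geometries have C5-H5 of length 1.09 Å in the path's first minimum and C5-H5 at 1.24 Å at the saddle. The guess of 1.28 Å for C5-H5 came out 0.04 Å too long. Electronic energies hold no zero-point energy, and a hydrogen moves in this step.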